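`C=C/[CH:8]=[N+:6](/C)[O-:9].CCC[C:3]#[N:5]>>C=C[C@@H:8]1[N:6](C)[O:9][C:3](CCC)=[N:5]1`

`C=C/[CH:8]=[N+:6](/C)[O-:9].c1coc([C:3]#[N:5])n1>>C=C[C@@H:8]1[N:6](C)[O:9][C:3](c2ncco2)=[N:5]1`

The pair shown is made of two reactions of a single class: from left to right as drawn, a 1,3-dipolar cycloaddition of a nitrone to a cyano group each time.

Both the propyl member and the oxazol-2-yl member start from one and the same nitrone: C8 carries a vinyl group and is double-bonded to N6, while N6 carries a methyl group and O9, with a formal plus charge on N6 and a formal minus charge on O9. The other molecule on the left-hand side of each reaction holds a triple bond between C3 and N5, with one group on C3. On the right-hand side of each reaction stands a single molecule, containing a ring of five atoms that runs C8, N6, O9, C3, N5 and back to C8. Two bonds form: C8-N5 and O9-C3. C8-N6 drops to a single bond. N5-C3, a triple bond on the left-hand side, is a double bond on the right-hand side. The formal charges on N6 and O9 are gone. The one group that is changed stands on C3: a propyl group in the propyl member, and an oxazol-2-yl ring in the oxazol-2-yl member, joined through the carbon between that ring's oxygen and nitrogen. On both sides of each reaction, this group sits directly on C3, an atom whose bonds change.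

The same structures, optimised at B3LYP-D3(BJ)/def2-SVP, are used for both kinds of energy, and the harmonic frequencies come from that level; both reaction energies are defined alike: the difference between the separate, relaxed molecules of the two sides, with the left-hand side subtracted; the four reaction energies are computed at B3LYP-D3(BJ)/def2-SVP for the gas phase; two reaction energies within 1.0 kcal/mol of each other are too close to call; otherwise the more negative one is named as the lower; the conditions behind a free energy are an ideal gas at 1 atm for each molecule, and 298.15 K; both reactions join two molecules into one; the entropy lost with the free motion of two molecules enters only the free energy, with a plus sign.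

In electronic energy, -19.7 kcal/mol is computed as the reaction energy of the propyl member, -21.0 kcal/mol as that of the oxazol-2-yl member; the difference comes to 1.3 kcal/mol, and the lower value belongs to the oxazol-2-yl member.

The reaction energies in free energy are -3.2 kcal/mol (the propyl member) and -4.9 kcal/mol (the oxazol-2-yl member); the two differ by 1.7 kcal/mol, with the oxazol-2-yl member the lower.

The oxazol-2-yl member's reaction energy less the propyl member's equals the energy of an exchange on paper, in which the oxazol-2-yl member's reaction runs forwards and the propyl member's backwards.

The shifts from electronic energy to free energy are +16.5 kcal/mol (the propyl member) and +16.1 kcal/mol (the oxazol-2-yl member): the difference goes from -1.3 kcal/mol to -1.7 kcal/mol, a change of 0.4 kcal/mol.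

In this class, where 48 pairs of 43 reactions are counted, 0.4 kcal/mol is the median size of a difference's change, 16.5 kcal/mol that of a reaction energy's shift; in eight pairs out of ten the change is 0.7 kcal/mol or less; 27 pairs can be ranked in electronic energy, and in free energy the ranking is unchanged in 26, reversed in none and lost, as too close, in 1; this pair was itself counted.

For one more pair from the class, estimate the difference in free energy by the one in electronic energy; eight times out of ten the two lie within 0.7 kcal/mol; in 26 of the 27 ranked pairs the lower member stays the same; for a single reaction energy the median shift is 16.5 kcal/mol, two times the difference's 0.4 kcal/mol or more; the accuracy of the harmonic treatment is not what these counts test.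

For this pair the rule is off by 0.4 kcal/mol, a miss within the 0.7 kcal/mol that covers eight pairs in ten; and the oxazol-2-yl member keeps the lower reaction energy from electronic energy to free energy.

How often such an estimate holds was counted on some computed cases of the class; for further cases it may hold less often.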